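On seeing `c1(C[N:8]2CCC(=O)CC2)sc2c(c(nc(-c3ccco3)n2)N)c1.[CH3:2][Br:3]>>n1c(N)c2cc(sc2nc1-c1occc1)C[N+:8]1([CH3:2])CCC(=O)CC1.[Br-:3]`, the forecaster reasoned that the lone pair of N8 would attack C2 from the rear and that bromide would leave in a single concerted act. As drawn, the step is an SN2 attack on an alkyl halide by a tertiary amine. In the substrate, N8 belongs to a six-membered ring that holds a ketone, and a methylene group joins N8 to the thiophene ring of a fused bicycle, which also bears an amino group and a furan ring. In the product, N8 carries four carbon substituents and a formal positive charge, with bromide as the counter-ion. Two bonds change: N8-C2 forms and C2-Br3 breaks.

The forecaster argued that two neutral molecules would become an ion pair with nothing around them to ease the growing charges. It thought the ring ketone and the heteroaryl arm would pull density away from N8. It reasoned that this would make N8 a somewhat weaker nucleophile than a simple trialkylamine. It expected the large framework to help with the charge separation, and it judged the methyl carbon an unhindered electrophile with a good leaving group. Bringing two molecules together should add a free-energy cost to the electronic barrier. The forecaster concluded that the final barrier should combine the two contributions.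

The forecaster reasoned that charge separation would pay only at a late transition state. The carbon-bromine bond should be strongly stretched there. The forming nitrogen-carbon bond should be fairly advanced, and it should remain longer than a finished bond.

How high does the barrier lie, then? The neural network potential OrbMol v2 provided energies and geometries. Barriers start from the separated molecules, as gas-phase free energy (298 K and 1 atm, low modes after Grimme), unless noted. The climb comes out as a 34.5 kcal/mol barrier. The blind guess of 30.0 kcal/mol for the barrier lies 4.5 kcal/mol under the calculated value. A single starting conformer underlies the barrier.

The geometry of the saddle point comes next, and it has an angle N8-C2-Br3 of 169° in the transition structure. GFN2-xTB yielded the Wiberg bond orders and the charges. The two changing bonds show a bond order of 0.37 for N8-C2 in the transition structure and a bond order of 0.57 for C2-Br3. Between the partners, the substrate has given up charge at the saddle point, and the bromomethane has taken up charge at the saddle point.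

What of the distances? The reactant has a C2-Br3 length of 1.94 Å at the path's start, and the saddle point has C2-Br3 of length 2.45 Å at the transition state. The guess of 2.50 Å for C2-Br3 is 0.05 Å longer than the calculated value. The product has N8-C2 measuring 1.50 Å at the end of the path. For the bond to nitrogen, the saddle point has N8-C2 at 1.98 Å at the saddle point. The guess of 2.00 Å for N8-C2 is 0.02 Å longer than the calculated value. The potential imitates ωB97M-V in def2-TZVPD.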